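Let us start with what is on the board: `Cl[C:7]1=[CH:2][CH:9]=[CH:8]C1.O=C1C=C(Br)C(=O)[CH:5]=[CH:6]1>>O=C1C=C(Br)C(=O)[C@@H:5]2[C@@H:8]3C[C@@:7](Cl)([CH:2]=[CH:9]3)[C@H:6]12`. On the left, C7 of the five-membered ring carries a chlorine and stands next to the ring's methylene carbon. C8, the other end of the diene, carries a hydrogen and has that same methylene carbon as its neighbour. In the six-membered ring of the partner, C5 and C6 each carry one hydrogen, and each stands next to a carbonyl carbon. The bromine stands on that ring's other carbon-carbon double bond.

The step drawn here, read from left to right, is a Diels-Alder reaction.

Two bonds form, C7-C6 and C8-C5. C2-C9 rises to a double bond, while C7-C2, C9-C8 and C6-C5 each drop to a single bond. At the transition state the reacting atoms make a ring of six atoms, in the exo shape.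

What should we expect from these drawings alone? One would expect the quinone ring to be a very reactive partner, activated by its two carbonyl groups, and the bromine should withdraw further electron density. The forecaster reasoned that the five-membered ring locks the diene in the shape it needs, which would remove the usual conformational penalty. The chlorine on C7 was thought to deactivate only mildly and to add some cost at the forming C7-C6 bond. The forecaster judged that the pair would add readily. For the far end of the step, the forecaster reasoned that converting two pi bonds into two sigma bonds should pay well in energy. It also expected the new bicyclic frame to temper the gain slightly.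

Time to fix our terms: unless the sentence names something else, read every energy as electronic energy at ωB97M-V/def2-TZVP on geometries from B3LYP-D3(BJ)/def2-SVP in the gas phase and every barrier as measured from the separated molecules. The calculation gives a barrier of 12.4 kcal/mol at ωB97M-V/def2-TZVP//B3LYP-D3(BJ)/def2-SVP in the gas phase, in electronic energy, above the separated molecules. On the climb itself, the blind forecast of 14.0 kcal/mol for the barrier in electronic energy above the separated molecules at ωB97M-V/def2-TZVP//B3LYP-D3(BJ)/def2-SVP in the gas phase proved 1.6 kcal/mol too high, which counts as a hit.

Let us line up the methods: one set of structures, the saddle point and the minima on both sides as optimised at B3LYP-D3(BJ)/def2-SVP, gives a barrier in electronic energy above the separated molecules in the gas phase of 5.9 kcal/mol at B3LYP-D3(BJ)/def2-SVP, 10.4 kcal/mol at B3LYP-D3(BJ)/def2-TZVP, 8.8 kcal/mol at M06-2X/6-31G(d), 3.0 kcal/mol at PBE0-D3(BJ)/def2-SVP and 12.4 kcal/mol at ωB97M-V/def2-TZVP. Line by line now, in electronic energy in the gas phase, the change from B3LYP-D3(BJ)/def2-SVP to B3LYP-D3(BJ)/def2-TZVP//B3LYP-D3(BJ)/def2-SVP raises the barrier, counted from the separated molecules, by 4.5 kcal/mol. Next on the board, in electronic energy in the gas phase, the change from B3LYP-D3(BJ)/def2-SVP to M06-2X/6-31G(d)//B3LYP-D3(BJ)/def2-SVP raises the barrier, counted from the separated molecules, by 2.9 kcal/mol. And for the third line, in electronic energy in the gas phase, the change from B3LYP-D3(BJ)/def2-SVP to PBE0-D3(BJ)/def2-SVP//B3LYP-D3(BJ)/def2-SVP lowers the barrier, counted from the separated molecules, by 2.9 kcal/mol.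

Now we follow the step to its end. The path has a reaction energy of -21.6 kcal/mol at ωB97M-V/def2-TZVP//B3LYP-D3(BJ)/def2-SVP in the gas phase, in electronic energy, between the minima at the two ends of the path. It also shows a reaction energy of -14.9 kcal/mol at B3LYP-D3(BJ)/def2-SVP in the gas phase, in electronic energy, between the minima at the two ends of the path. The step has a reaction energy of -26.7 kcal/mol at ωB97M-V/def2-TZVP//B3LYP-D3(BJ)/def2-SVP in the gas phase, in electronic energy, between the separate, relaxed molecules of the two sides. The blind forecast of -28.0 kcal/mol for the reaction energy in electronic energy between the separate, relaxed molecules of the two sides at ωB97M-V/def2-TZVP//B3LYP-D3(BJ)/def2-SVP in the gas phase proved 1.3 kcal/mol too low, which counts as a hit.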